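`C[Si](C)(C)[C-:7]([CH:5]=[CH2:8])[N+:4]#[C:2]C`

Which of the bonds C2-C8, C2-N4, C5-C8 and C7-C5 have to be made, and which broken, in `C[Si](C)(C)[C-:7]([CH:5]=[CH2:8])[N+:4]#[C:2]C>>C[Si](C)(C)[C:7]1=[CH:5][CH2:8][C:2](C)=[N:4]1`? The step drawn here, read from left to right, is a 1,5-electrocyclisation of a C-vinyl nitrile ylide. The left-hand molecule is an open-chain nitrile ylide. C7 carries the formal negative charge and is bonded to N4, which carries the formal positive charge and is triply bonded to C2. C7 also bears a trimethylsilyl group and a vinyl group, with C5 as its inner carbon and C8 as its terminal methylene, and C2 bears a methyl group. The right-hand molecule is a five-membered ring of one nitrogen and four carbons, running C7, C5, C8, C2, N4 and back to C7. The one new bond is C2-C8, between the nitrile carbon and the methylene end of the vinyl group. No bond is lost outright: C2-N4 drops from a triple to a double bond, C5-C8 drops to a single bond, and C7-C5 rises to a double bond. On the product side C8 is a ring methylene with two hydrogens, C5 bears one hydrogen, and no formal charge stands on C7 or N4. All energies are electronic energies in the gas phase; reaction energies are differences between the reactant and the product, each at its lowest located minimum; only the level of the energy changes: the geometries are those of B3LYP-D3(BJ)/def2-SVP. At B3LYP-D3(BJ)/def2-SVP this step's reaction energy is -38.9 kcal/mol; at B3LYP-D3(BJ)/def2-TZVP it is -38.1 kcal/mol: a shift of +0.8 kcal/mol. Among the 99 steps counted for this class, the shift has its median at +1.2 kcal/mol; +0.6 kcal/mol to +1.9 kcal/mol holds eight of ten; this step is among those counted and lies inside that span. On a further step of the class, the reaction energy at B3LYP-D3(BJ)/def2-TZVP is estimated as the one at B3LYP-D3(BJ)/def2-SVP plus 1.2 kcal/mol, with a margin of 0.7 kcal/mol (how far the span above reaches from its median); such a margin covers the move from one level to the other and says nothing of the error left at the second. Worked on this step, -38.9 kcal/mol plus 1.2 kcal/mol makes -37.7 kcal/mol, where B3LYP-D3(BJ)/def2-TZVP gives -38.1 kcal/mol; the difference, 0.4 kcal/mol, is inside the margin. On the same geometries the more reliable ωB97M-V/def2-TZVP gives this step a reaction energy of -49.0 kcal/mol.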